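The question is which bonds change in the step `C1COC([C:6]#[N+:1][S-:4])O1.CS[CH:7]=[CH2:2]>>CS[C@@H:7]1[C:6](C2OCCO2)=[N:1][S:4][CH2:2]1`, and how high its barrier is.

Two bonds have to be made, C6-C7 and S4-C2, and none has to be broken outright. C6-N1 drops to a double bond, and C7-C2 drops to a single bond.

The nitrile sulfide `[S-:4][N+:1]#[C:6]C1OCCO1` supplies a chain of three atoms: C6 is triple-bonded to N1, and N1 is joined to S4. As drawn, N1 bears a formal positive charge and S4 a formal negative one. C6 also carries a dioxolane ring, attached through the ring carbon that stands between the two oxygens. The chain therefore has two ends, C6 and S4, and these are the atoms that take new partners.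

The other reactant, `[CH2:2]=[CH:7]SC`, is methyl vinyl sulfide. Its double bond runs from C7, which bears the methylthio group and one hydrogen, to C2, the methylene end. Each end of the chain meets one end of this double bond: C6 goes to C7, and S4 goes to C2.

The product `CS[C@H:7]1[CH2:2][S:4][N:1]=[C:6]1C1OCCO1` contains a new five-membered ring. Going round it from S4, the atoms are N1, C6, C7 and C2, and C2 closes back onto S4. The formal charges of the chain are gone in the drawn product, which is neutral. C6 keeps the dioxolane ring and now has a double bond to N1. C7 keeps the methylthio group and is now a stereocentre, with hydrogen, sulfur, C6 and C2 as its four different neighbours. The dioxolane ring and the methylthio group are drawn unchanged on both sides of the arrow, and every atom of both reactants appears in the product.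

Energies are electronic, at B3LYP-D3(BJ)/def2-SVP; the barrier is counted from the complex of the two partners; each number in a solvent rests on single points at the gas-phase geometries and is set against the gas phase; 0.5 kcal/mol or less counts as about the same.

For the step that makes C6-C7 and S4-C2, the calculation finds a barrier of 12.7 kcal/mol in the gas phase.

Acetonitrile raises the barrier by 1.1 kcal/mol in the conductor-like model and raises it by 1.2 kcal/mol in SMD.

Toluene raises the barrier by 0.6 kcal/mol in the conductor-like model and raises it by 0.7 kcal/mol in SMD.

Acetonitrile and toluene leave the barrier about where the other does, 0.5 kcal/mol apart, both in the conductor-like model.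

The charges are IAO charges.

The labelled atoms are C6, N1 and S4 of `[S-:4][N+:1]#[C:6]C1OCCO1` and C7 and C2 of `[CH2:2]=[CH:7]SC`; at them C6-C7 and S4-C2 form, C6-N1 drops to a double bond and C7-C2 drops to a single bond.

The labelled atoms bear about as much charge, whatever its sign, at the transition state as at the reactant end of the path.

Take 100 steps computed alike whose labelled atoms bear about as much charge, signs aside, at the transition state: acetonitrile in the conductor-like model lowers the barrier in 48 of them, leaves it about the same in 35 and raises it in 17; this step is among the 17 with the higher barrier; in SMD acetonitrile raises this step's barrier.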